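Bonds first. In `C/[N+:3]([CH2-:8])=[CH:4]/[C:6](C)=[O:1].FC(F)C[C:9]#[CH:5]>>C[N:3]1[CH2:8][C:9](CC(F)F)=[CH:5][C@H:4]1[C:6](C)=[O:1]` I have two to make: C4-C5 and C8-C9. No bond breaks outright in the drawing. I read the left partner now. N3 carries a methyl group, the methylene end C8 and a double bond to C4. C4 carries the acetyl group, with C6 as its carbonyl carbon and O1 as its oxygen. On the right partner, C5 bears a hydrogen and C9 bears the difluoroethyl chain. So C8 joins the substituted alkyne carbon C9, and C4 joins the terminal carbon C5. C5-C9 starts as a triple bond and ends as a double bond, and N3-C4 starts as a double bond and ends as a single bond. The product has a five-membered ring. As drawn, from left to right, this step is a 1,3-dipolar cycloaddition of an azomethine ylide to an alkyne. At the saddle point the acetyl carbonyl group is s-cis to the reacting N3-C4 double bond.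

I have one saddle point, so what do I ask of it? How high is the barrier? From which starting point do I count it? What does a change of level do to the number? What does a continuum medium do to it?

I fix my convention now: unless something else is named, barriers are counted from the separated molecules and given in electronic energy, in the gas phase, at ωB97M-V/def2-TZVP//B3LYP-D3(BJ)/def2-SVP. On that footing the calculation gives a barrier of 5.9 kcal/mol at ωB97M-V/def2-TZVP//B3LYP-D3(BJ)/def2-SVP in the gas phase, in electronic energy, above the separated molecules.

Now the starting point. Two partners can meet and form a complex, and that minimum is a zero of its own. From there I get a barrier of 11.5 kcal/mol at ωB97M-V/def2-TZVP//B3LYP-D3(BJ)/def2-SVP in the gas phase, in electronic energy, above the complex of the two partners. How far apart do the two zeros lie? Counted from the complex of the two partners the barrier in electronic energy at B3LYP-D3(BJ)/def2-SVP in the gas phase is 7.6 kcal/mol higher than counted from the separated molecules. The depth of the complex is no sharp number here: in a double-zeta basis close partners borrow each other's basis functions, and that lowers both the complex and the transition state by a few kcal/mol against the separated molecules.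

I move on to the level and keep the geometries as they are. The barrier in electronic energy above the separated molecules in the gas phase, always with the saddle point and the minima on both sides as optimised at B3LYP-D3(BJ)/def2-SVP, comes to 2.9 kcal/mol at B3LYP-D3(BJ)/def2-SVP, 2.1 kcal/mol at B3LYP-D3(BJ)/6-31G(d), 4.8 kcal/mol at M06-2X/6-311+G(d,p), 4.0 kcal/mol at PBE0-D3(BJ)/def2-TZVP and 5.9 kcal/mol at ωB97M-V/def2-TZVP. I take the shifts one at a time. With B3LYP-D3(BJ)/def2-SVP as the reference, B3LYP-D3(BJ)/6-31G(d)//B3LYP-D3(BJ)/def2-SVP moves the barrier, counted from the separated molecules, by no more than 0.8 kcal/mol, in electronic energy in the gas phase: the two values count as about the same. With B3LYP-D3(BJ)/def2-SVP as the reference, M06-2X/6-311+G(d,p)//B3LYP-D3(BJ)/def2-SVP gives a barrier, counted from the separated molecules, that is 1.9 kcal/mol higher, in electronic energy in the gas phase.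

The medium comes last, with two continuum models for each of two solvents. Going from the gas phase to a conductor-like polarizable continuum model of toluene at B3LYP-D3(BJ)/def2-SVP, in electronic energy, raises the barrier, counted from the separated molecules, by 1.5 kcal/mol. Going from the gas phase to the SMD (solvation model based on density) continuum model of toluene at B3LYP-D3(BJ)/def2-SVP, in electronic energy, raises the barrier, counted from the separated molecules, by 1.3 kcal/mol. I turn to the other solvent. Going from the gas phase to a conductor-like polarizable continuum model of acetonitrile at B3LYP-D3(BJ)/def2-SVP, in electronic energy, raises the barrier, counted from the separated molecules, by 2.7 kcal/mol. Going from the gas phase to the SMD (solvation model based on density) continuum model of acetonitrile at B3LYP-D3(BJ)/def2-SVP, in electronic energy, raises the barrier, counted from the separated molecules, by 2.2 kcal/mol.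

Where does the step lead? It ends in the ring I drew at the start. I note a -59.2 kcal/mol reaction energy at B3LYP-D3(BJ)/def2-SVP in the gas phase, in electronic energy, between the minima at the two ends of the path. I also note a -63.5 kcal/mol reaction energy at ωB97M-V/def2-TZVP//B3LYP-D3(BJ)/def2-SVP in the gas phase, in electronic energy, between the minima at the two ends of the path.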